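The drawing to begin from is `c1c2cc(C[N:1](CCC[CH2:5][Br:2])[C@H](C)c3c4ccccc4ccc3)[nH]c2ccc1C>>c12c(ccc(c2)C)[nH]c(c1)C[N+:1]1([C@H](C)c2cccc3ccccc23)CCC[CH2:5]1.[Br-:2]`.

To the forecaster the first matter was charge: a neutral molecule should part into a cation and a bromide anion in the gas phase, with nothing there to support the separation. The forecaster argued that attraction within the ion pair would have to pay for that separation.

In kind, the step is a displacement of bromide by an amine of the same chain, which closes a ring.

What would help the closure? The forecaster reasoned that forming a five-membered ring should lose only a few rotors. It expected the chain to reach a near-collinear approach at C5, with some bend from linear. It thought bromide a good leaving group and the carbon-bromine bond weak. It reasoned that three alkyl-type substituents should make the amine electron rich.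

And what would oppose it? The forecaster expected the branched naphthylethyl group and the indolylmethyl group to shield the lone pair on N1. It expected the nitrogen to pay a further price on becoming four-coordinate. The forecaster concluded with a single figure for the free energy barrier, set by these opposing claims.

What should the two changing bonds look like? The forecaster reasoned that poorly supported charge separation should leave C5-Br2 strongly stretched at the saddle point. It expected N1-C5 to be fairly advanced there, and a little long because of the shielded nitrogen and the ring constraint.

Now the height of the barrier. OrbMol v2 (a neural network potential) yielded both energies and geometries. For this question, the zero is the path's first minimum, in gas-phase free energy (Grimme's treatment of low modes, at 298 K and 1 atm). The ring closure costs a barrier of 27.2 kcal/mol. The blind guess of 22.0 kcal/mol for the barrier lies 5.2 kcal/mol under the calculated value. The path was traced from a single initial conformer.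

How do the two sides of the step compare? The step has a reaction energy of 1.4 kcal/mol, between the minima at either end, where the products remain together as an ion pair.

How far have the two bonds changed at the saddle point? The bond orders are Wiberg's, by GFN2-xTB. The computation gives N1-C5 with a bond order of 0.30 at the saddle and C5-Br2 with a bond order of 0.57.

What of the lengths? On the carbon-bromine side the computed structure has C5-Br2 at 1.95 Å at the reactant end. Across from that stands C5-Br2 at 2.48 Å in the transition state. The forecast of 2.52 Å for C5-Br2 is 0.04 Å longer than the calculated value.

The nitrogen side remains. The new ring shows N1-C5 at 1.53 Å at the path's end. Set against it is N1-C5 at 2.10 Å in the transition structure. The forecast of 2.08 Å for N1-C5 is 0.02 Å shorter than the calculated value. The potential approximates ωB97M-V in def2-TZVPD. The reaction energy is uphill only because nothing solvates the ions in the gas phase: in a polar solvent such a ring closure runs downhill, to the ammonium salt.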